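`CC(C)(C)/[CH:1]=[CH:2]\[O:7][CH2:5]/[CH:8]=[CH:3]/C`

Six atoms carry every change here: C1, C2, O7, C5, C8, C3. I trace them in the reactant `CC(C)(C)/[CH:1]=[CH:2]\[O:7][CH2:5]/[CH:8]=[CH:3]/C`. C1 is double-bonded to C2. C2 is bonded to O7. O7 is bonded to C5. C5 is bonded to C8, and C8 is double-bonded to C3. So I have a chain of six atoms with C1 and C3 as its ends. C1 carries the tert-butyl group. C3 carries a methyl group.

Now the product, `CC(C)(C)[C@@H:1]([C@@H:3](C)[CH:8]=[CH2:5])[CH:2]=[O:7]`. C1-C3 forms. O7-C5 breaks. C2-O7 rises to a double bond, so C2 becomes an aldehyde carbon. C5-C8 rises to a double bond, so C5 becomes a terminal methylene end. C1-C2 drops to a single bond. C8-C3 drops to a single bond. One bond forms, one breaks, four change order. I commit to that bookkeeping.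

At the saddle point the reacting atoms form a ring of six atoms, and its shape is a chair. C1 and C3 both become stereocentres in the product.

Now the geometry. The saddle point and the minima on both sides were optimised at B3LYP-D3(BJ)/def2-SVP. Every other level is a single point on those structures.

What do I want to know? How high is the barrier at the geometry's own level? What does each other level make of it? And what of the reaction energy?

The convention comes before any energy: unless something else is named, an energy here is an electronic energy at B3LYP-D3(BJ)/def2-SVP in the gas phase, and a barrier is counted from the reactant at its lowest located minimum.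

I begin at home, where the optimised structures yield a 30.0 kcal/mol barrier in electronic energy above the reactant at its lowest located minimum at B3LYP-D3(BJ)/def2-SVP in the gas phase. For the two sides I note a -11.2 kcal/mol reaction energy in electronic energy between the separate, relaxed molecules of the two sides at B3LYP-D3(BJ)/def2-SVP in the gas phase.

Next I keep the functional's name and swap the basis set. The single points yield a 28.2 kcal/mol barrier in electronic energy above the reactant at its lowest located minimum at B3LYP-D3(BJ)/6-31G(d)//B3LYP-D3(BJ)/def2-SVP in the gas phase. As for the shift, in electronic energy in the gas phase, the change from B3LYP-D3(BJ)/def2-SVP to B3LYP-D3(BJ)/6-31G(d)//B3LYP-D3(BJ)/def2-SVP lowers the barrier, counted from the reactant at its lowest located minimum, by 1.8 kcal/mol. The two sides are separated by a -12.6 kcal/mol reaction energy in electronic energy between the separate, relaxed molecules of the two sides at B3LYP-D3(BJ)/6-31G(d)//B3LYP-D3(BJ)/def2-SVP in the gas phase.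

Then another name. Here the calculation finds a 36.4 kcal/mol barrier in electronic energy above the reactant at its lowest located minimum at M06-2X/6-311+G(d,p)//B3LYP-D3(BJ)/def2-SVP in the gas phase. Against home, in electronic energy in the gas phase, the change from B3LYP-D3(BJ)/def2-SVP to M06-2X/6-311+G(d,p)//B3LYP-D3(BJ)/def2-SVP raises the barrier, counted from the reactant at its lowest located minimum, by 6.4 kcal/mol. Beside it stands a -13.1 kcal/mol reaction energy in electronic energy between the separate, relaxed molecules of the two sides at M06-2X/6-311+G(d,p)//B3LYP-D3(BJ)/def2-SVP in the gas phase.

One name is left. I take its reaction energy at once, which is a -13.4 kcal/mol reaction energy in electronic energy between the separate, relaxed molecules of the two sides at ωB97M-V/def2-TZVP//B3LYP-D3(BJ)/def2-SVP in the gas phase. The saddle point comes with a 36.7 kcal/mol barrier in electronic energy above the reactant at its lowest located minimum at ωB97M-V/def2-TZVP//B3LYP-D3(BJ)/def2-SVP in the gas phase. For this final comparison with home, in electronic energy in the gas phase, the change from B3LYP-D3(BJ)/def2-SVP to ωB97M-V/def2-TZVP//B3LYP-D3(BJ)/def2-SVP raises the barrier, counted from the reactant at its lowest located minimum, by 6.7 kcal/mol.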